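Which groups sit on the reacting atoms of `Cc1ccc([N:2]=[N+:8]=[N-:7])cc1.C[C:3]#[C:6]Br>>Cc1ccc(-[n:2]2[n:8][n:7][c:3](C)[c:6]2Br)cc1`? The aryl azide has N2 bonded to a phenyl ring that carries a methyl group para to N2. N8 is the central nitrogen, drawn with a positive charge, and N7 is the terminal nitrogen, drawn with a negative charge. In the alkyne, C3 carries a methyl group and C6 carries a bromine atom. As drawn, from left to right, this step is a 1,3-dipolar cycloaddition of an azide to an alkyne.

Which atoms do the new bonds link? Two bonds form. N2-C6 joins the aryl-bearing nitrogen to the bromine-bearing carbon, and N7-C3 joins the terminal nitrogen to the methyl-bearing carbon.

What becomes of the bonds between these atoms? N2-N8 and N8-N7 are drawn double in the azide, and C6-C3 is drawn triple in the alkyne. In the product each of these three stands as a ring bond.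

What is the product? It is a triazole, a five-membered ring of three nitrogens and two carbons, drawn with no formal charges.

Every barrier is taken from the separated molecules; no structure was relaxed in a solvent model: each such model acts on the gas-phase geometries as they are; every barrier here is an electronic energy at B3LYP-D3(BJ)/def2-SVP.

This step's barrier stands at 15.5 kcal/mol in the gas phase and at 17.2 kcal/mol in a conductor-like polarizable continuum model of acetonitrile: a change of +1.7 kcal/mol.

In the class as counted, 486 steps, the same change of medium shifts the barrier by +2.0 kcal/mol in the median, and by +1.0 kcal/mol to +3.1 kcal/mol in eight of ten; this step, itself counted, lies within that span.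

With a further step of the class in view, the estimate of the barrier in the conductor-like model of acetonitrile is the value in the gas phase plus 2.0 kcal/mol; the margin that goes with the estimate is 1.1 kcal/mol (so far does the span reach from its median); that margin is on the change of medium alone; at 1.1 kcal/mol the margin is over half of the median's 2.0 kcal/mol: the rule says which way the barrier shifts rather than how far.

For the step at hand, 15.5 kcal/mol plus 2.0 kcal/mol gives 17.5 kcal/mol, while the conductor-like model of acetonitrile gives 17.2 kcal/mol; the gap, 0.3 kcal/mol, lies inside the margin; with nothing added the gap would be 1.7 kcal/mol.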